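`CO[C:6]1=[C:8](C)[C@@H:9]2[C:7](C)=[CH:4][C@H:11]1[C:1](=O)[O:2]2`

C11-C1 and C9-O2 are the bonds to watch in `CO[C:6]1=[C:8](C)[C@@H:9]2[C:7](C)=[CH:4][C@H:11]1[C:1](=O)[O:2]2>>CO[c:6]1[cH:11][cH:4][c:7](C)[cH:9][c:8]1C.O=[C:1]=[O:2]`: both break, carbon dioxide leaves, and nothing new has to be joined. That drawing is the methoxy member. C1 and O2 form a two-atom bridge between C11 and C9, across the six-membered ring of C6, C8, C9, C7, C4 and C11. C6-C8 and C4-C7 are drawn double in the reactant, and C8 and C7 each carry a methyl group. Once the bridge is gone, those six ring atoms make a benzene ring.

The methylthio member, `CS[C:6]1=[C:8](C)[C@H:9]2[O:2][C:1](=O)[C@@H:11]1[CH:4]=[C:7]2C`, differs in the group on C6 and in nothing else. C6 holds neither of the breaking bonds, but it is joined to C11, one end of C11-C1. The way from C6 to C9, one end of C9-O2, runs through C8. Swapping oxygen for sulfur at that spot leaves two questions open. What happens to the height of the barrier? And what does each member's transition state show at C11-C1 and at C9-O2?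

A word on the energies: the level is ωB97M-V/def2-TZVP//B3LYP-D3(BJ)/def2-SVP in the gas phase and the energies are given in electronic energy, unless something else is named; a barrier is counted from the reactant at its lowest located minimum. For the barrier, going from the methylthio member to the methoxy member lowers the barrier in electronic energy above the reactant at its lowest located minimum at ωB97M-V/def2-TZVP//B3LYP-D3(BJ)/def2-SVP in the gas phase by 3.1 kcal/mol, from 18.8 kcal/mol to 15.7 kcal/mol.

Now the two transition states, and for them by bond order is meant the Wiberg bond order in the IAO basis, by charge the IAO charge, at B3LYP-D3(BJ)/def2-SVP. C11-C1 hangs on C11, the neighbour of C6. How does it stand against C9-O2? At the transition state of the methoxy member, C11-C1 is less advanced than C9-O2. Turning to the other member, at the transition state of the methylthio member, C9-O2 is further along than C11-C1. Side by side, the two members are about the same in the share of its change in bond order that C11-C1 has made, the share of its change in bond order that C9-O2 has made, the charge on C9, the charge on O2 and the charge on C1, all at the transition state.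

What of C11, the atom joined to C6? The charge on C11 at the transition state of the methoxy member, -0.21 e, is more negative than that at the transition state of the methylthio member, -0.18 e.

Where on the path does the top sit? The transition state is early in both members.

And where does the step end, with carbon dioxide gone and the six-membered ring now a benzene ring? The reaction energy in electronic energy between the separate, relaxed molecules of the two sides at ωB97M-V/def2-TZVP//B3LYP-D3(BJ)/def2-SVP in the gas phase for the methoxy member, -43.6 kcal/mol, is lower than that for the methylthio member, -39.7 kcal/mol.

A second pair of barriers stands beside the first: the barrier in electronic energy above the reactant at its lowest located minimum at B3LYP-D3(BJ)/def2-SVP in the gas phase for the methoxy member, 11.4 kcal/mol, is lower than that for the methylthio member, 13.9 kcal/mol.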